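`CC[C@H:2](C[Si](C)(C)C)[C:7](=O)[N:3]=[N+:1]=[N-:9]`

Take the bonds that have to be made and broken, the new bond C2-N3 and the two lost bonds C2-C7 and N3-N1, and read them off the reaction as drawn: `CC[C@H:2](C[Si](C)(C)C)[C:7](=O)[N:3]=[N+:1]=[N-:9]>>CC[C@H:2](C[Si](C)(C)C)[N:3]=[C:7]=O.[N:1]#[N:9]`. As drawn, from left to right, this step is a Curtius rearrangement.

What is the starting molecule? It is an acyl azide. C7 is a carbonyl carbon, doubly bonded to its oxygen, and it carries the azide chain through N3. That chain runs N3, N1, N9, with a formal plus charge on N1 and a formal minus charge on N9. And what sits at C2, the carbon joined to C7? You find one hydrogen, an ethyl group, and a methylene group that leads on to a trimethylsilyl group, so C2 is a stereocentre.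

Now walk through the changes. C2-C7 breaks and C2-N3 forms, so the carbon framework at C2 passes from C7 to N3. N3-N1 breaks as well, and the N1 and N9 pair leaves as a molecule of its own. In that molecule, N1-N9 rises to a triple bond: this is dinitrogen. C7-N3 rises to a double bond. How many molecules come out of one? Two, both without formal charges. The other product is an isocyanate, with C2 bearing N3, and N3 doubly bonded to C7. As drawn, the arrangement at C2 is retained, with N3 standing where C7 stood.

The geometries come from B3LYP-D3(BJ)/def2-SVP; the barriers, electronic energies in the gas phase, count from the reactant at its lowest located minimum. 34.5 kcal/mol at B3LYP-D3(BJ)/def2-SVP, 29.0 kcal/mol at B3LYP-D3(BJ)/def2-TZVP: this step's barrier moves by -5.5 kcal/mol between the two. Among the 203 steps of its class computed alike the median move is -5.7 kcal/mol; between -6.8 kcal/mol and -5.2 kcal/mol lie eight of ten: this step lies inside that span. In eight of ten or more of these steps the class's median, added to the barrier at B3LYP-D3(BJ)/def2-SVP, gave the barrier at B3LYP-D3(BJ)/def2-TZVP to within 1.1 kcal/mol: on a next step of the class computed alike allow for that much. Held against this step: the sum, 28.8 kcal/mol, lies 0.2 kcal/mol from the barrier at B3LYP-D3(BJ)/def2-TZVP, 29.0 kcal/mol: inside the allowance.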